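`C/[C:8]([CH3:4])=[CH:7]/[CH:3]=[N:1]/c1ccncc1`

Take H4-N1 and H4-C4, the two bonds that change in this reaction: `C/[C:8]([CH3:4])=[CH:7]/[CH:3]=[N:1]/c1ccncc1>>C[C:8](=[CH2:4])/[CH:7]=[CH:3]\[NH:1]c1ccncc1`. As drawn, from left to right, this step is a [1,5] sigmatropic shift of hydrogen from a methyl group, cis to the imine carbon and facing the lone pair of nitrogen, to the nitrogen of a 1-azadiene, giving a dienamine. Which of the two is new? H4-N1 forms and H4-C4 breaks: H4 passes from C4 to N1. Now look at the molecule on the left. It is an azadiene with the chain N1, C3, C7, C8, and its double bonds are C3-N1 and C8-C7. C3 and C7 each carry one hydrogen. C8 carries two methyl groups, and C4 is the carbon of one of them. How many hydrogens does C4 hold on the left? Three, H4 among them. What hangs on N1? A pyridine ring, bonded through the ring carbon opposite the ring nitrogen. And on the right? You have a dienamine, whose nitrogen N1 is bonded to C3, to the former H4 and to that ring. C3-N1 drops to a single bond, and C7-C3 rises to a double bond. What happens at the other end of the chain? C8-C7 drops to a single bond, and C4-C8 rises to a double bond, so C4 is a methylene end with two hydrogens. Reaction energies are differences between the reactant and the product, each at its lowest located minimum; electronic energies in the gas phase are used throughout; one set of geometries, optimised at B3LYP-D3(BJ)/def2-SVP, serves both levels. This step's reaction energy reads -0.2 kcal/mol at M06-2X/def2-TZVP and 1.1 kcal/mol at ωB97M-V/def2-TZVP: a shift of +1.3 kcal/mol; the reaction energy's sign turns between the two levels. In this class, with 71 steps counted, the median shift is +1.1 kcal/mol and eight of ten fall between +0.7 kcal/mol and +1.4 kcal/mol; this step, one of those counted, lies inside that span. Given a further step of the class, add 1.1 kcal/mol to its reaction energy at M06-2X/def2-TZVP to estimate the one at ωB97M-V/def2-TZVP, give or take 0.4 kcal/mol (how far the span above reaches from its median); the margin tells how well the one level can stand in for the other in this class, not how accurate either is. This step by the rule: -0.2 kcal/mol plus 1.1 kcal/mol comes to 0.9 kcal/mol; the value computed at ωB97M-V/def2-TZVP is 1.1 kcal/mol, 0.2 kcal/mol away, inside the margin.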